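`COC(=O)[C@@H]1[C@@H](OC)[C@H:4]2[N:9]=[N:6][C@:1]1(C)[N:3]=[N:5]2`

The question is how high the barrier of this step is, and how that number depends on the kind of energy and on the starting point of the count. C1 carries a methyl group and C4 a hydrogen atom, while the ester group sits on the ring carbon next to C1 and the methoxy group on the ring carbon next to C4. Three bridges of two atoms each join C1 and C4: N3 and N5, N6 and N9, and the two ring carbons that bear the ester and methoxy groups. The step as drawn is `COC(=O)[C@@H]1[C@@H](OC)[C@H:4]2[N:9]=[N:6][C@:1]1(C)[N:3]=[N:5]2>>COC(=O)[C@@H]1[C@@H](OC)[CH:4]=[N:9][N:6]=[C:1]1C.[N:5]#[N:3]`.

The step drawn here, read from left to right, is a retro-Diels-Alder loss of dinitrogen from the bicyclic adduct of an azine and an alkene.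

Two bonds break, C1-N3 and N5-C4, so N3 and N5 leave as dinitrogen. C1-N6 and C4-N9 rise to double bonds, N3-N5 rises to a triple bond, and N9-N6 drops to a single bond.

From the structures one would expect that nothing would have to rotate or rearrange, so the saddle point should be reached cheaply. The forecaster reasoned that the methyl group on C1 should nudge the barrier down. The ester group should slightly offset this, and the methoxy group should matter little. The forecaster judged the step strongly downhill, since two weak carbon-nitrogen bonds and a nitrogen-nitrogen double bond would be traded for a nitrogen-nitrogen triple bond and two carbon-nitrogen double bonds.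

Energies are given in electronic energy at ωB97M-V/def2-TZVP//B3LYP-D3(BJ)/def2-SVP in the gas phase, unless something else is named, and a barrier is counted from the reactant at its lowest located minimum.

The calculation finds a 12.3 kcal/mol barrier in electronic energy above the reactant at its lowest located minimum at ωB97M-V/def2-TZVP//B3LYP-D3(BJ)/def2-SVP in the gas phase. As to the height of the climb, the blind forecast of 13.0 kcal/mol for the barrier in electronic energy above the reactant at its lowest located minimum at ωB97M-V/def2-TZVP//B3LYP-D3(BJ)/def2-SVP in the gas phase came out 0.7 kcal/mol too high, which counts as a hit.

One saddle point can be quoted in several kinds of energy, and the walk through them starts from this electronic figure. Adding zero-point vibration brings a 10.5 kcal/mol barrier in electronic energy with zero-point energy above the reactant at its lowest located minimum at ωB97M-V/def2-TZVP//B3LYP-D3(BJ)/def2-SVP in the gas phase.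

The enthalpy of activation is the difference in enthalpy between the saddle point and the reactant, which is the electronic difference plus the vibrational, rotational and translational heat terms. For this step the next entry is a 10.7 kcal/mol barrier in enthalpy above the reactant at its lowest located minimum at ωB97M-V/def2-TZVP//B3LYP-D3(BJ)/def2-SVP in the gas phase.

Free energy comes next, and the harmonic treatment gives a 10.2 kcal/mol barrier in free energy (harmonic, 1 atm) above the reactant at its lowest located minimum at ωB97M-V/def2-TZVP//B3LYP-D3(BJ)/def2-SVP in the gas phase. With the other standard state the harmonic figure is a 10.2 kcal/mol barrier in free energy (harmonic, 1 M) above the reactant at its lowest located minimum at ωB97M-V/def2-TZVP//B3LYP-D3(BJ)/def2-SVP in the gas phase. The treatment of the low modes brings a 10.2 kcal/mol barrier in free energy (low modes after Grimme, 1 atm) above the reactant at its lowest located minimum at ωB97M-V/def2-TZVP//B3LYP-D3(BJ)/def2-SVP in the gas phase. Both refinements at once yield a 10.2 kcal/mol barrier in free energy (low modes after Grimme, 1 M) above the reactant at its lowest located minimum at ωB97M-V/def2-TZVP//B3LYP-D3(BJ)/def2-SVP in the gas phase.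

The starting point of the count is a choice as well. The minimum at the reactant end of the path is a starting point of its own. Counted from there, the saddle point stands at a 12.3 kcal/mol barrier in electronic energy above the minimum at the reactant end of the path at ωB97M-V/def2-TZVP//B3LYP-D3(BJ)/def2-SVP in the gas phase.

What remains is where the step leads: to `COC(=O)[C@H]1C(C)=NN=C[C@@H]1OC` and `N#N`.

The step has a reaction energy of -36.6 kcal/mol in electronic energy between the minima at the two ends of the path at B3LYP-D3(BJ)/def2-SVP in the gas phase.

It also has a reaction energy of -39.0 kcal/mol in electronic energy between the minima at the two ends of the path at ωB97M-V/def2-TZVP//B3LYP-D3(BJ)/def2-SVP in the gas phase.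

The separated products give a reaction energy of -37.1 kcal/mol in electronic energy between the separate, relaxed molecules of the two sides at ωB97M-V/def2-TZVP//B3LYP-D3(BJ)/def2-SVP in the gas phase.

The blind forecast of -50.0 kcal/mol for the reaction energy in electronic energy between the separate, relaxed molecules of the two sides at ωB97M-V/def2-TZVP//B3LYP-D3(BJ)/def2-SVP in the gas phase came out 12.9 kcal/mol too low.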